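`C/[C:7]([N:8]=[CH2:1])=[CH:4]\N`

Question: what does a methyl group in place of hydrogen on C7 do to the barrier of this four-membered ring closure?

Read the structures as drawn. The methyl member is `C/[C:7]([N:8]=[CH2:1])=[CH:4]\N` and the hydrogen member is `N/[CH:4]=[CH:7]/[N:8]=[CH2:1]`. In both, a chain runs from C1 through N8 and C7 to C4. C1 is a methylene end, and C4 bears the amino group. The ring closes as `C/[C:7]([N:8]=[CH2:1])=[CH:4]\N>>C[C:7]1=[N:8][CH2:1][CH:4]1N` for the methyl member and as `N/[CH:4]=[CH:7]/[N:8]=[CH2:1]>>N[CH:4]1[CH2:1][N:8]=[CH:7]1` for the hydrogen member. C4-C1 forms. C7-C4 drops to a single bond, C7-N8 rises to a double bond, and C1-N8 drops to a single bond. The varied group stands on C7, an atom that takes no part in the new bond and is joined directly to C4.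

The forecaster reasoned that a methyl group on C7 would stabilise the emerging double bond to N8, and that the transition state should share part of this. It reasoned further that the methyl group would make the folded arrangement needed for closure less comfortable in the reactant, which would bring the reactant nearer to the transition state, but that premise is mistaken: the methyl group crowds the C1 methylene in the extended arrangement, not in the folded one. The forecaster judged the cost of the methyl group within the compact transition state to be minor. The forecaster therefore expected the methyl member to have the lower barrier, by a small but clear margin.

For all that follows, energies are given in electronic energy at ωB97M-V/def2-TZVP//B3LYP-D3(BJ)/def2-SVP in the gas phase, unless something else is named, and a barrier is counted from the minimum at the reactant end of the path. On the order of the two members, the blind forecast that the methyl member would have the lower barrier holds: the barrier in electronic energy above the minimum at the reactant end of the path at ωB97M-V/def2-TZVP//B3LYP-D3(BJ)/def2-SVP in the gas phase for the hydrogen member, 32.4 kcal/mol, is higher than that for the methyl member, 29.8 kcal/mol. In the calculation, the barrier in electronic energy above the minimum at the reactant end of the path at ωB97M-V/def2-TZVP//B3LYP-D3(BJ)/def2-SVP in the gas phase of the methyl member lies 2.6 kcal/mol below that of the hydrogen member. The blind forecast of 1.5 kcal/mol for the gap by which the methyl member would lie below the other, both barriers taken in electronic energy above the minimum at the reactant end of the path at ωB97M-V/def2-TZVP//B3LYP-D3(BJ)/def2-SVP in the gas phase, came out 1.1 kcal/mol too small, which counts as a hit.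

Next comes the transition state of each member, where the reacting atoms form a ring of four atoms. As to method, the bond orders are of Wiberg's kind, in the IAO basis, at B3LYP-D3(BJ)/def2-SVP. For the new bond, the two members are about the same in the C4-C1 distance and the share of its change in bond order that C4-C1 has made, all at the transition state. Along the path, the transition state is central in both members.

The end of the step remains: the reaction energy in electronic energy between the minima at the two ends of the path at ωB97M-V/def2-TZVP//B3LYP-D3(BJ)/def2-SVP in the gas phase for the hydrogen member, 5.9 kcal/mol, is higher than that for the methyl member, 1.0 kcal/mol.

The geometry's own level comes at the close. The methyl member has a barrier of 31.3 kcal/mol in electronic energy above the minimum at the reactant end of the path at B3LYP-D3(BJ)/def2-SVP in the gas phase for the methyl member. The hydrogen member has a barrier of 34.5 kcal/mol in electronic energy above the minimum at the reactant end of the path at B3LYP-D3(BJ)/def2-SVP in the gas phase for the hydrogen member.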